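Look at this drawing, `C[C:6](c1ccc(Cl)cc1)=[O+:7][BH3-:3]>>C[C@@H:6](c1ccc(Cl)cc1)[O:7][BH2:3]`, and name the bonds that have to be made and broken. As drawn, from left to right, this step is a hydride shift from boron to carbon in the Lewis adduct of a borane and a carbonyl compound.

Which bonds are they, then? The new bond is H3-C6, and the bond that is gone is B3-H3. C6-O7 drops to a single bond.

What is the molecule on the left? It is a ketone, para-chloroacetophenone, whose carbonyl oxygen O7 carries a borane unit. C6 is the carbonyl carbon, and it bears a methyl group and a phenyl ring with chlorine para to C6. B3 holds three hydrogens, H3 among them, and O7. Now look at the formal charges: minus on B3, plus on O7.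

And on the right? You have an alkoxyborane, with no formal charge anywhere. C6 now has four different partners: the methyl group, the chlorophenyl ring, the former H3 and O7. That makes it a stereocentre, and the drawing gives it one defined configuration. O7 stands between C6 and B3, and the partners of B3 are two hydrogens and O7.

Both levels are run on one set of geometries, from B3LYP-D3(BJ)/def2-SVP; electronic energies in the gas phase are used throughout; by reaction energy is meant the difference between the reactant and the product, each at its lowest located minimum. At M06-2X/def2-TZVP this step's reaction energy is -33.0 kcal/mol; at ωB97M-V/def2-TZVP it is -31.2 kcal/mol, a shift of +1.8 kcal/mol. Over 253 counted steps of this class, shifts run from +1.8 kcal/mol to +2.6 kcal/mol in eight cases of ten, with a median of +2.2 kcal/mol; among those counted, this step lies at the lower end of that span. Given a further step of the class, the class's rule gives its reaction energy at ωB97M-V/def2-TZVP as the one at M06-2X/def2-TZVP plus 2.2 kcal/mol; the margin is 0.4 kcal/mol (how far the span above reaches from its median); it is the shift's spread that the margin measures: how near either level comes to the true value is another matter. Applied to this step, the rule turns -33.0 kcal/mol into -30.8 kcal/mol (plus 2.2 kcal/mol); at ωB97M-V/def2-TZVP the calculation gives -31.2 kcal/mol, 0.4 kcal/mol away, inside the margin.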